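In `C/[N+:6]([O-:9])=[CH:7]/c1cccs1.FC(F)(F)[C:5]#[C:1]C(F)(F)F>>C[N:6]1[O:9][C:1](C(F)(F)F)=[C:5](C(F)(F)F)[C@H:7]1c1cccs1`, C7 carries a hydrogen and a thiophene ring and is doubly bonded to N6, which also bears a methyl group and O9. Across the triple bond, C1 and C5 each carry a trifluoromethyl group, so the two ends of the alkyne are alike. The step drawn here, read from left to right, is a 1,3-dipolar cycloaddition of a nitrone to an alkyne. The bond C7-C5 forms, the bond O9-C1 forms, and C7-N6 drops to a single bond. In the product C1 and C5 stay linked by a double bond, inside a five-membered ring that also holds N6, O9 and C7.

The forecaster reasoned that the thiophene ring would raise the filled frontier orbital of the nitrone. The trifluoromethyl groups should lower the empty orbital of the alkyne. That pairing should narrow the orbital gap and keep the barrier down. Bending the alkyne substituents out of line should cost some energy in return. The forecaster expected a negative reaction energy from the loss of a weak pi bond of the alkyne and the gain of two new single bonds. The forecaster thought the five-membered product ring would be stable.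

Several correct numbers can describe one saddle point, and the convention has to come first. What follows is electronic energy at ωB97M-V/def2-TZVP on geometries from B3LYP-D3(BJ)/def2-SVP in the gas phase wherever nothing else is named, with each barrier counted from the complex of the two partners. One set of structures can then be taken through four levels. With the saddle point and the minima on both sides kept as optimised at B3LYP-D3(BJ)/def2-SVP, the barrier in electronic energy above the complex of the two partners in the gas phase comes to 12.3 kcal/mol at B3LYP-D3(BJ)/def2-SVP, 13.7 kcal/mol at B3LYP-D3(BJ)/def2-TZVP, 14.7 kcal/mol at M06-2X/def2-TZVP and 12.8 kcal/mol at ωB97M-V/def2-TZVP. The blind forecast of 12.0 kcal/mol for the barrier in electronic energy above the complex of the two partners at ωB97M-V/def2-TZVP//B3LYP-D3(BJ)/def2-SVP in the gas phase lies 0.8 kcal/mol under the calculated value and counts as a hit. Each shift is counted from the level that supplied the geometries. Set against B3LYP-D3(BJ)/def2-SVP, B3LYP-D3(BJ)/def2-TZVP//B3LYP-D3(BJ)/def2-SVP raises the barrier, counted from the complex of the two partners, by 1.4 kcal/mol, both in electronic energy in the gas phase. In the same comparison, set against B3LYP-D3(BJ)/def2-SVP, M06-2X/def2-TZVP//B3LYP-D3(BJ)/def2-SVP raises the barrier, counted from the complex of the two partners, by 2.4 kcal/mol, both in electronic energy in the gas phase.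

The closed ring marks the end of the step. The step comes with a -37.4 kcal/mol reaction energy in electronic energy between the minima at the two ends of the path at B3LYP-D3(BJ)/def2-SVP in the gas phase. It also carries a -43.7 kcal/mol reaction energy in electronic energy between the minima at the two ends of the path at ωB97M-V/def2-TZVP//B3LYP-D3(BJ)/def2-SVP in the gas phase. The blind forecast of -42.0 kcal/mol for the reaction energy in electronic energy between the minima at the two ends of the path at ωB97M-V/def2-TZVP//B3LYP-D3(BJ)/def2-SVP in the gas phase lies 1.7 kcal/mol over the calculated value and counts as a hit.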